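In `[N-:7]=[N+:8]=[O:6].C[C:2](C)=[CH:1]C=O>>C[C:2]1(C)[O:6][N:8]=[N:7][C@H:1]1C=O`, the bonds O6-C2 and N7-C1 have to be made, and O6-N8 and C2-C1 have to pass from double to single: what does the step do to its atoms, and what barrier does the calculation give for it?

The step drawn here, read from left to right, is a 1,3-dipolar cycloaddition of nitrous oxide to an alkene.

Nitrous oxide is drawn as `[N-:7]=[N+:8]=[O:6]`: a chain of three atoms in which N7 stands at one end with a formal negative charge, N8 stands in the middle with a formal positive charge, and O6 stands at the other end, uncharged. N7-N8 and O6-N8 are both drawn as double bonds. The alkene is `C[C:2](C)=[CH:1]C=O`, an unsaturated aldehyde. Its carbon-carbon double bond joins C2, which bears two methyl groups, to C1, which bears one hydrogen and the aldehyde group. Two bonds form, and they join the two ends of the chain to the two ends of that double bond: O6 bonds to C2, and N7 bonds to C1. O6-N8 drops to a single bond. C2-C1 drops to a single bond. N7-N8 is drawn double in the product as well. No bond is broken outright, and the aldehyde group and the methyl groups stand unchanged. The product, `C[C:2]1(C)[O:6][N:8]=[N:7][C@H:1]1C=O`, holds a new five-membered ring of C2, O6, N8, N7 and C1. The formal charges are gone from N7 and N8. C2 now bears O6 beside its two methyl groups, and C1 now bears N7 beside its hydrogen and aldehyde group and is drawn as a stereocentre.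

Electronic energies in the gas phase, barriers from the separated molecules; both levels on geometries from B3LYP-D3(BJ)/def2-SVP.

31.2 kcal/mol at M06-2X/def2-TZVP, 28.4 kcal/mol at ωB97M-V/def2-TZVP: this step's barrier moves by -2.8 kcal/mol between the two.

Eight of ten of the 75 steps of its class computed alike show a move between -3.5 kcal/mol and -2.7 kcal/mol, with a median of -3.1 kcal/mol: this step lies inside that span.

What to allow for on a next step of this class computed alike: 0.4 kcal/mol around the barrier at M06-2X/def2-TZVP with the class's median added, as in eight of ten or more of these steps.

This step's own sum, 28.1 kcal/mol, misses its barrier at ωB97M-V/def2-TZVP by 0.3 kcal/mol: within the allowance.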